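On the drawing `O=c1o[cH:8][cH:1][cH:9][cH:5]1.CS(=O)(=O)[C:6](C)=[CH2:3]>>CS(=O)(=O)[C@@:6]1(C)[C@@H:8]2OC(=O)[C@@H:5]([CH:9]=[CH:1]2)[CH2:3]1`, the ring oxygen sits on C8 and the ring carbonyl carbon sits on C5, while C6 carries a methylsulfonyl group and a methyl group, and C3 is an unsubstituted methylene end. As drawn, from left to right, this step is a Diels-Alder reaction of a 2-pyrone with an alkene. The molecule `O=c1[cH:5][cH:9][cH:1][cH:8]o1` is a six-membered ring of five carbons and one oxygen, with a carbonyl oxygen on the carbon beside the ring oxygen. In `[CH2:3]=[C:6](C)S(C)(=O)=O`, C6 is double-bonded to C3, and the sulfur holds two oxygens and a methyl group besides C6. The two reactants end up as one bridged bicyclic molecule, `C[C@@:6]1(S(C)(=O)=O)[CH2:3][C@@H:5]2[CH:9]=[CH:1][C@H:8]1OC2=O`. Two new bonds appear on the product side: C5-C3 forms and C8-C6 forms. C3-C6 drops to a single bond. C1-C8 and C5-C9 each drop to a single bond, and C9-C1 rises to a double bond. In the product, C5 and C8 are the bridgeheads, joined by three two-atom bridges: the ring oxygen with the carbonyl carbon, C1 with C9, and C6 with C3. C3 is now a ring methylene between C5 and C6. The product drawing marks C5, C6 and C8 as stereocentres. Electronic energies in the gas phase are used throughout; the geometries come from B3LYP-D3(BJ)/def2-SVP and stay the same at both levels; each reaction energy is taken between the separate, relaxed molecules of the two sides. The reaction energy of this step is -15.7 kcal/mol at B3LYP/def2-SVP, -27.9 kcal/mol at B3LYP-D3(BJ)/def2-SVP: a shift of -12.2 kcal/mol. Among the 317 steps counted for this class, the shift has a median of -10.4 kcal/mol, eight of ten from -12.2 kcal/mol to -8.8 kcal/mol; this step is among those counted and lies at the lower end of that span. With a further step of this class in hand, take 10.4 kcal/mol off the value at B3LYP/def2-SVP, and the result estimates that step's reaction energy at B3LYP-D3(BJ)/def2-SVP, allowing 1.8 kcal/mol, as far as that span reaches from the median; the margin tells how well the one level can stand in for the other in this class, not how accurate either is. On this step: -15.7 kcal/mol less 10.4 kcal/mol gives -26.1 kcal/mol; the value computed at B3LYP-D3(BJ)/def2-SVP is -27.9 kcal/mol, a gap of 1.8 kcal/mol, inside the margin.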